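Across `O=[S@:2]1[CH2:4][C:5](c2c(F)c(F)c(F)c(F)c2F)=[CH:7][CH2:3][O:1]1>>O=[S:2]=[O:1].Fc1c(F)c(F)c([C:5](=[CH2:4])[CH:7]=[CH2:3])c(F)c1F`, the bonds that have to be broken are C4-S2 and C3-O1, and every other change lies on a pair of atoms already bonded. As drawn, from left to right, this step is a retro-hetero-Diels-Alder loss of sulfur dioxide from a sultine to a diene. The reactant is a six-membered ring, with S2, C4, C5, C7, C3 and O1 in that order around it. S2 is the sulfur atom: it bears an exocyclic oxygen through a double bond, is a stereocentre as drawn, and has O1 and C4 as its ring neighbours. O1 is the ring oxygen, joined by single bonds to S2 and C3. C3 is a methylene carbon between O1 and C7, and C4 is a methylene carbon between S2 and C5. The ring's carbon-carbon double bond is C5-C7. C7 bears one hydrogen. C5 bears the pentafluorophenyl group, a benzene ring with fluorine on each of its five other carbons, and this group stands next to C4.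

The C4-S2 bond breaks, and C3-O1 breaks in the same step. S2 keeps O1 and the exocyclic oxygen, and O1-S2 rises to a double bond, so the fragment lost is sulfur dioxide. In the carbon chain, C4-C5 and C7-C3 each rise to a double bond, and C5-C7 drops to a single bond. The diene has new methylene ends at C4 and C3, with the pentafluorophenyl group on C5. The reacting atoms form a ring of six atoms at the saddle point, and the transition state is exo.

Gas phase, electronic energies, barriers from the reactant at its lowest located minimum; the geometries come from B3LYP-D3(BJ)/def2-SVP. This step's barrier is 22.6 kcal/mol at B3LYP/def2-SVP and 22.1 kcal/mol at B3LYP-D3(BJ)/def2-SVP: it moves by -0.5 kcal/mol. For that change the class's median is -0.5 kcal/mol over 82 steps computed alike; eight of ten lie between -2.0 kcal/mol and +0.2 kcal/mol; this step lies inside that span. The class's median move, -0.5 kcal/mol, is small: what counts on a next step of this class computed alike is the allowance: the barrier at B3LYP/def2-SVP with the median added came within 1.5 kcal/mol of the barrier at B3LYP-D3(BJ)/def2-SVP in eight of ten or more of these steps. For this step too the sum came within the allowance: 22.1 kcal/mol, 0.0 kcal/mol from its barrier at B3LYP-D3(BJ)/def2-SVP; with nothing added the two barriers lie 0.5 kcal/mol apart; this step is itself among the 82 steps counted.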